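Bonds to make and break, read from `C[N-:7][N+:1]#[C:6]C(F)(F)F.Clc1ccccc1C[C:8]#[CH:3]>>C[n:7]1[n:1][c:6](C(F)(F)F)[cH:3][c:8]1Cc1ccccc1Cl`: C6-C3 and N7-C8 form, and no bond breaks outright. One partner is a nitrile imine, an open chain of three atoms, C6, N1 and N7. C6 is triple-bonded to N1, N1 carries a formal positive charge, and N7 carries a formal negative charge. A trifluoromethyl group sits on C6, at the carbon end of the chain, and a methyl group sits on N7, at the nitrogen end. The other partner is a terminal alkyne, with its triple bond between C3 and C8. C3 is the end carbon and bears one hydrogen. C8 is the substituted carbon and bears a methylene group, which joins it to a benzene ring; that ring has a chlorine on the carbon next to the point of attachment. On the way to the product, C6-N1 drops to a double bond and C3-C8 drops to a double bond. The product has one new ring of five atoms, holding both nitrogens and all three of the carbons named here, and it carries no formal charge.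

Of this reaction's class 31 reactions are computed by us and summarised on a card (the numbers of one class's reactions, counted together); each is, as drawn, a 1,3-dipolar cycloaddition of a nitrile imine to an alkyne; they all pair a nitrile imine with a terminal alkyne; of each the card counts the path that bonds the substituted carbon of the alkyne to the nitrogen end of the dipole; in all they have 17 to 23 non-hydrogen atoms. Electronic energies throughout, at ωB97M-V/def2-TZVP//B3LYP-D3(BJ)/def2-SVP in the gas phase; barriers are measured from the separated molecules. The card's barriers: median 3.2 kcal/mol; eight in ten from 1.7 kcal/mol to 7.0 kcal/mol. On its own members, one left out at a time, the card's estimate errs by 2.1 kcal/mol on the mean and stays within two kcal/mol for 55% of them. Made without this reaction, the estimate is 3.2 kcal/mol. Computed for this reaction itself, the barrier is 8.6 kcal/mol. Against the card's middle eight tenths this barrier lies over the span's upper end. The estimate missed by 5.4 kcal/mol, too low; that is larger than the card's mean error of 2.1 kcal/mol. At the saddle point, C6-C3: between 2.26 Å and 2.34 Å in eight of ten of the card's reactions, 2.30 Å by the card's estimate, 2.30 Å in the calculation; N7-C8: between 2.55 Å and 2.81 Å in eight of ten of the card's reactions, 2.68 Å by the card's estimate, 2.56 Å in the calculation.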